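`FC(F)(F)/[CH:9]=[CH:1]/[CH:6]=[CH2:8].CO/[CH:2]=[CH:5]/C#N`

Two carbon-carbon bonds have to be made, C8-C2 and C9-C5, and nothing has to be broken outright. The partners are the diene `FC(F)(F)/[CH:9]=[CH:1]/[CH:6]=[CH2:8]`, which bears a trifluoromethyl group on C9, and the alkene `CO/[CH:2]=[CH:5]/C#N`, which bears a methoxy group on C2 and a cyano group on C5. As the structures are drawn, C8-C6 drops to a single bond, C1-C9 drops to a single bond, and C2-C5 drops to a single bond, while C6-C1 rises to a double bond. The product `CO[C@H:2]1[CH2:8][CH:6]=[CH:1][C@H:9](C(F)(F)F)[C@@H:5]1C#N` is a cyclohexene in which the methoxy, cyano and trifluoromethyl groups stand on three neighbouring ring carbons, C2, C5 and C9.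

At the saddle point the reacting atoms form a ring of six atoms, and the approach located is the endo one. The saddle point and the minima on both sides of it were optimised at B3LYP-D3(BJ)/def2-SVP in the gas phase; every other level discussed below is a single point on those structures.

How high is the barrier at the geometry's own level, and what does each of the other levels give for it? What does each of them give for the reaction energy? A convention is needed at this point: what follows is electronic energy at B3LYP-D3(BJ)/def2-SVP in the gas phase wherever nothing else is named, with each barrier counted from the separated molecules.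

As for the barriers, keeping the structures of the saddle point and of the minima on both sides as B3LYP-D3(BJ)/def2-SVP gave them, the barrier in electronic energy above the separated molecules in the gas phase is 20.6 kcal/mol at B3LYP-D3(BJ)/def2-SVP, 24.6 kcal/mol at M06-2X/6-311+G(d,p), 22.4 kcal/mol at M06-2X/6-31G(d), 26.9 kcal/mol at M06-2X/def2-TZVP, 22.8 kcal/mol at PBE0-D3(BJ)/def2-TZVP and 27.4 kcal/mol at ωB97X-D/6-311+G(d,p).

The reaction energies form a separate set. The geometry's own level yields a reaction energy of -37.7 kcal/mol in electronic energy between the separate, relaxed molecules of the two sides at B3LYP-D3(BJ)/def2-SVP in the gas phase. Next come a reaction energy of -44.6 kcal/mol in electronic energy between the separate, relaxed molecules of the two sides at M06-2X/6-31G(d)//B3LYP-D3(BJ)/def2-SVP in the gas phase, a reaction energy of -40.2 kcal/mol in electronic energy between the separate, relaxed molecules of the two sides at M06-2X/6-311+G(d,p)//B3LYP-D3(BJ)/def2-SVP in the gas phase and a reaction energy of -37.3 kcal/mol in electronic energy between the separate, relaxed molecules of the two sides at M06-2X/def2-TZVP//B3LYP-D3(BJ)/def2-SVP in the gas phase. The two remaining levels return a reaction energy of -39.8 kcal/mol in electronic energy between the separate, relaxed molecules of the two sides at PBE0-D3(BJ)/def2-TZVP//B3LYP-D3(BJ)/def2-SVP in the gas phase and a reaction energy of -39.5 kcal/mol in electronic energy between the separate, relaxed molecules of the two sides at ωB97X-D/6-311+G(d,p)//B3LYP-D3(BJ)/def2-SVP in the gas phase.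

There remain the shifts of the barrier against the geometry's own level, taken in the same order of levels. Going from B3LYP-D3(BJ)/def2-SVP to M06-2X/6-31G(d)//B3LYP-D3(BJ)/def2-SVP, in electronic energy in the gas phase, raises the barrier, counted from the separated molecules, by 1.8 kcal/mol. Going from B3LYP-D3(BJ)/def2-SVP to M06-2X/6-311+G(d,p)//B3LYP-D3(BJ)/def2-SVP, in electronic energy in the gas phase, raises the barrier, counted from the separated molecules, by 3.9 kcal/mol. Going from B3LYP-D3(BJ)/def2-SVP to M06-2X/def2-TZVP//B3LYP-D3(BJ)/def2-SVP, in electronic energy in the gas phase, raises the barrier, counted from the separated molecules, by 6.3 kcal/mol. Going from B3LYP-D3(BJ)/def2-SVP to PBE0-D3(BJ)/def2-TZVP//B3LYP-D3(BJ)/def2-SVP, in electronic energy in the gas phase, raises the barrier, counted from the separated molecules, by 2.2 kcal/mol. Going from B3LYP-D3(BJ)/def2-SVP to ωB97X-D/6-311+G(d,p)//B3LYP-D3(BJ)/def2-SVP, in electronic energy in the gas phase, raises the barrier, counted from the separated molecules, by 6.8 kcal/mol.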